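`[CH2:5]=[N+:4]=[N-:6].Cc1ccc(C[C:9]#[CH:8])cc1`

Take nothing on trust, and begin with the atoms as drawn. In the alkyne, C8 carries one hydrogen. C9 carries a methylene group, and that group links it to a benzene ring with a methyl group para to the link. In the diazo partner, C5 carries two hydrogens, N4 stands between C5 and N6, N4 bears the formal plus charge and N6 the formal minus charge.

The step as drawn is `[CH2:5]=[N+:4]=[N-:6].Cc1ccc(C[C:9]#[CH:8])cc1>>Cc1ccc(C[C:9]2=[CH:8][N:6]=[N:4][CH2:5]2)cc1`.

The step drawn here, read from left to right, is a 1,3-dipolar cycloaddition of a diazo compound to an alkyne.

Now hold the two sides against each other and check each bond. C5-C9 is a new bond. N6-C8 is a new bond. C5-N4 drops to a single bond. C9-C8 is drawn triple on the left and double on the right. In the drawn product, C5 is joined to N4, N4 to N6, N6 to C8, C8 to C9, and C9 back to C5. C5 keeps its two hydrogens, C8 keeps its hydrogen, and C9 keeps its methylene group. Neither formal charge remains on the right.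

A drawing holds no energy and no bond order, and those have to come from the calculation.

What follows is electronic energy at B3LYP-D3(BJ)/def2-SVP in the gas phase wherever nothing else is named, with each barrier counted from the complex of the two partners. The charges are IAO charges and the bond orders are of Wiberg's kind, in the IAO basis.

Where on the path does the transition state stand? The transition state is reached at 31% of the stretch of the path in which the bonds change.

And what do C5-C9 and N6-C8 measure at that place? Once 31% of the stretch of the path in which the bonds change lies behind, the electronic energy at B3LYP-D3(BJ)/def2-SVP in the gas phase has come to 18.8 kcal/mol above the complex of the two partners; C5-C9 measures 2.23 Å (bond order 0.31), N6-C8 measures 2.34 Å (0.26).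

How high is the barrier, and what does a second method make of it? The calculation finds an 18.8 kcal/mol barrier at B3LYP-D3(BJ)/def2-SVP in the gas phase, in electronic energy, above the complex of the two partners. Beside it stands a 21.2 kcal/mol barrier at ωB97M-V/def2-TZVP//B3LYP-D3(BJ)/def2-SVP in the gas phase, in electronic energy, above the complex of the two partners.

How far have the two forming bonds come at this transition state? At the transition state the two forming bonds stand, on average, at 27% of their change in bond order; under 40% counts as early and over 60% as late, so it is early; the per cent of the stretch measures something else, the place on the way. The path has a single stage.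

What do C5-C9 and N6-C8 measure towards the close of the stretch? Once 98% of the stretch of the path in which the bonds change lies behind, the electronic energy at B3LYP-D3(BJ)/def2-SVP in the gas phase has come to 41.4 kcal/mol below the complex of the two partners; C5-C9 measures 1.51 Å (bond order 1.00), N6-C8 measures 1.58 Å (1.00).

From the point at 98% of that stretch the energy has 8.3 kcal/mol yet to fall to the minimum at the product end of the path. For the step as drawn, the calculation gives a -49.7 kcal/mol reaction energy at B3LYP-D3(BJ)/def2-SVP in the gas phase, in electronic energy, between the minima at the two ends of the path.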